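Take the step as drawn, `n1(Cc2ccccc2)c2nccn2c(c(CCCC)[c:7]1[O-:2])=O.C([CH2:9][Br:3])=C>>c1cnc2n1c(=O)c(CCCC)[c:7]([O:2][CH2:9]C=C)n2Cc1ccccc1.[Br-:3]`, and read what sits around the reacting atoms. On the left, C7 is a ring carbon carrying O2 with its formal negative charge; its ring neighbours are the carbon bearing the butyl group and the nitrogen bearing the benzyl group. C9 is the methylene carbon of the allyl bromide, bonded to Br3 and to the vinyl group. On the right, O2 is bonded to C9 and Br3 is a bromide anion. What happens here is a substitution of halide by an aryloxide. As drawn, O2-C9 forms and C9-Br3 breaks.

What has to be known before a barrier height means anything? Which kind of energy is meant, and from which zero is it counted? And does the height stay put when either of these changes?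

One convention comes first: energies are gas-phase electronic energy, measured from the separated molecules, if nothing else is said. Behind both energies and geometries stands the neural network potential OrbMol v2.

How high, then, is the saddle point on that convention? The calculation returns a barrier that comes to 9.9 kcal/mol above the isolated molecules, in electronic energy. A sceptic asks next what becomes of the softest vibrations. The treatment of low modes after Grimme gives each vibration an entropy between that of a harmonic oscillator and that of a free rotor, closer to the rotor the softer the vibration, while zero-point energy and enthalpy stay harmonic. Does this change the number? Free energy (1 atm, 298 K, Grimme's treatment of low modes) instead of electronic energy lifts the barrier measured from the separate molecules by 13.8 kcal/mol. The saddle point then carries a barrier that comes to 23.7 kcal/mol above the isolated molecules, in free energy. The path was traced from one starting conformer.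

Is the separated pair the right zero at all? A second zero is the minimum that the two partners form with each other. For that zero the saddle point shows a barrier that comes to 21.8 kcal/mol above the two partners' complex, in electronic energy. How far apart do the two zeros lie? Counting from the partners' complex instead of the separated molecules puts 11.9 kcal/mol on the electronic barrier. And what does free energy give on this second zero? The computed value is a barrier that comes to 22.1 kcal/mol above the two partners' complex, in free energy. The potential was fitted to ωB97M-V with def2-TZVPD.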